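Here is your molecule: `Cc1cc2ccccc2n1CCNC(=O)c1cc[c:8]([C@@H:1]2[CH2:3][CH2:5][CH2:4][NH:2][CH2:7]2)cc1`

Start at the indole end of the drawing. A methyl group sits on the carbon beside the indole nitrogen, and that nitrogen carries an ethylene chain running to an amide nitrogen. The amide carbonyl is bonded to a benzene ring, and on the far side of that ring C8 is bonded to C1, a carbon of a piperidine ring. Follow that ring around and you read C1-C7-N2-C4-C5-C3, with C3 bonded back to C1. What moves here? The step is a piperidine ring moving out of its chair. Which chair do you begin from? The chair is the one in which C8 on C1 is axial and H2 on N2 is axial. Both energies and geometries were computed with a neural network potential named OrbMol v2.

The forecaster began from the barrier and the twist-form energy of plain piperidine, then adjusted both for this particular chair. This start was judged not to be the best chair, as the aryl ring on C1 sat over the ring face, syn-axial to H2 on N2, with the axial hydrogen on C5 on its other side. The forecaster rated that strain as moderate: the short ring bonds to nitrogen tightened the contact a little, but the nitrogen carried only a hydrogen, and the aryl face could turn toward H2 for a weak attraction. Moving toward a twist form was thought to let the aryl group shift to a pseudo-equatorial position, bringing the end point down relative to the parent ring, minus a little for the lost contact. The transition state, a half-chair-like form with eclipsing around C3, C5 and C4, was expected to gain less, as the aryl group was only partly released there, and the barrier was placed somewhat below the parent value. The remote amide and indole chain was given no part, being far from the ring and simply following.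

Now turn to the calculation. A chair stands at the start and a boat-like form at the end. Values are gas-phase electronic energy, measured from the starting form. The path climbs to a saddle point 8.0 kcal/mol above the start. One initial conformer stands behind the barrier. For the barrier the forecast came to 9.5 kcal/mol, 1.5 kcal/mol too high. The step ends 4.7 kcal/mol above its start. On the end minus the start the forecaster said 4.2 kcal/mol, which is 0.5 kcal/mol too low. From the end, you face a return barrier of 3.3 kcal/mol. How does the ring's shape change along the way? The total pucker of the ring is 0.54 Å in the chair, 0.55 Å at the transition state and 0.71 Å in the boat-like form. And the nitrogen? At the transition state the angle sum at N2 comes to 332°; it is about 330° in the chair and about 335° in the boat-like form. The potential mimics ωB97M-V in def2-TZVPD. Does the ring reach its other chair here? The step stops before the opposite chair, which was not computed. A chair with an axial group need not be the lower of the ring's two chairs.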